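In `CC(=O)[CH:8]=[N+:9]=[N-:3]` the carbon C8 carries one hydrogen and an acetyl group, and it is joined to N9, which bears the formal positive charge; the terminal nitrogen N3 bears the formal negative charge. In `CS/[CH:7]=[CH:4]/C` the double bond C4-C7 has a methyl group on C4 and a methylthio group on C7, the two groups lying on opposite sides of the double bond as drawn. The product `CS[C@@H:7]1[N:3]=[N:9][C@H:8](C(C)=O)[C@H:4]1C` is a five-membered ring made of C7, N3, N9, C8 and C4. Reading the two sides against each other, two bonds form: C8-C4 is a new bond between the acetyl-bearing carbon and the methyl-bearing carbon, and N3-C7 is a new bond between the terminal nitrogen and the sulfur-bearing carbon. In the drawing C4-C7 drops to a single bond, and C8-N9 drops to a single bond as well. Both formal charges are gone in the product, and C7, C8 and C4 have each become stereocentres. At the transition state the reacting atoms form a ring of five atoms, and the carbonyl of the acetyl group is s-trans to the reacting double bond C8-N9.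

Three questions are open. Does the ring close in a single passage or through an intermediate? Where on the path does the energy reach its top, and how high is that top? How long are the two new bonds at that place, and how long are they at the product end?

To the question of the passage the answer is that the path runs in one stage. For what comes next two conventions are needed: the bond orders are of Wiberg's kind, in the IAO basis, and barriers are counted from the complex of the two partners; unless something else is named they are given in electronic energy, in the gas phase, at B3LYP-D3(BJ)/def2-SVP.

The place to look at now is the top of the profile, with attention to the two contacts that close the ring, from C8 to C4 and from N3 to C7. The computed path shows that at 39% of the stretch of the path in which the bonds change the electronic energy at B3LYP-D3(BJ)/def2-SVP in the gas phase is 23.1 kcal/mol above the complex of the two partners, with C8-C4 at 2.18 Å (bond order 0.38), N3-C7 at 2.25 Å (0.33). As for the position of this point, judged by how far the bond changes have come, the transition state is early. The climb comes out as a barrier in electronic energy above the complex of the two partners at B3LYP-D3(BJ)/def2-SVP in the gas phase that comes to 23.1 kcal/mol. A single-point energy on the same geometries yields a barrier in electronic energy above the complex of the two partners at ωB97M-V/def2-TZVP//B3LYP-D3(BJ)/def2-SVP in the gas phase that comes to 24.6 kcal/mol.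

How does each new bond progress along the path? In the calculation C8-C4 reaches half of its change at 46% of the stretch of the path in which the bonds change, and N3-C7 reaches half of its change at 52% of that stretch.

What remains is the product end of the path, where the same two distances and their bond orders are to be read again, along with the energy relative to the starting complex. There, at 99% of the stretch of the path in which the bonds change the electronic energy at B3LYP-D3(BJ)/def2-SVP in the gas phase is 11.8 kcal/mol below the complex of the two partners, with C8-C4 at 1.58 Å (bond order 0.94), N3-C7 at 1.63 Å (0.90).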